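A: Look at the link between the carbonyl carbon and its nitrogen in these three drawings.

B: In each the step is a turn around the carbon-nitrogen bond of an N-aryl amide.

A: And the source of the numbers?

B: Both energies and geometries were obtained with OrbMol v2 (a neural network potential).

A: First, compound P: `COc1cc(-c2n[c:1]([NH:2][C:3](=[O:4])[CH2:5]SC(=S)N3CCN(C)CC3)nnc2-c2ccc(C)cc2)cc(OC)c1OC`. The nitrogen N2 bonds to C1 of a triazine ring and carries H2. That ring also bears a phenyl group with three methoxy groups and a second phenyl group with a methyl group. C3 bonds to O4 and C5, and C5 is a methylene group tied to a sulfur, which leads on to a thiocarbonyl carbon attached to a methylpiperazine ring.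

B: C1 and H2 of compound P trade places: C1 is on the side of O4 in the starting form, H2 in the final form. C3-N2 of compound P reads 1.45 Å at the top of the barrier, against 1.38 Å in the starting form and 1.39 Å in the final form. The group joined through C3-C5 of compound P turns as well.

A: Next, compound Q: `CC(C)CC(=O)Nc1ccc(-c2cc[c:9]([NH:12][C:11](=[O:7])[CH2:10]C(C)C)cn2)cc1`. The nitrogen N12 bonds to C9 of a pyridine ring and carries H12. C11 bonds to O7 and C10, and C10 is a methylene group bearing an isopropyl group. At its far end the pyridine ring holds a phenyl ring, which carries a second amide with the same acyl chain.

B: C9 and H12 of compound Q trade places: C9 is on the side of O7 in the starting form, H12 in the final form. C11-N12 of compound Q goes from 1.37 Å in the starting form to 1.46 Å at the top of the barrier and to 1.37 Å in the final form. C9-N12 of compound Q turns as well on the way. C11-C10 of compound Q turns as well on the way.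

A: Last, compound R: `COC(=O)c1cc(-c2ccc(F)cc2)s[c:18]1[NH:17][C:13](=[O:15])[CH2:16]Cl`. The nitrogen N17 bonds to C18 of a thiophene ring and carries H17. C13 bonds to O15 and C16, and C16 is a methylene group bearing chlorine. The ring carbon beside C18 holds a methyl ester, and the other neighbour of the ring sulfur holds a fluorophenyl group.

B: C18 and H17 of compound R trade places: C18 is on the side of O15 in the starting form, H17 in the final form. In the starting form C13-N17 of compound R is 1.35 Å, at the top of the barrier 1.44 Å, in the final form 1.38 Å. A turn about C13-C16 of compound R comes with the motion.

A: How do the barriers rank?

B: Values are gas-phase electronic energy, measured from the starting minimum.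

A: The computation yields a climb of 10.3 kcal/mol to the saddle point for compound P, along with a 15.6 kcal/mol barrier for compound Q. It also gives a barrier of 20.8 kcal/mol for compound R.

B: Each barrier comes from one starting conformer only.

A: The end of compound P lies at 0.0 kcal/mol against the start, which counts as level. The step of compound Q ends 1.7 kcal/mol above its start.

B: A single way over the top was found in each molecule, and more may exist.

A: The second minimum of compound R sits 9.1 kcal/mol above the first.

B: Ranked by rising barrier: compound P, compound Q, compound R.

A: The rings on the nitrogen are a triazine, a pyridine and a thiophene, and each acyl group carries its own tail.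

B: The molecules differ in more than the groups next to the axis.

A: What was the calculation trained on?

B: OrbMol v2 imitates ωB97M-V/def2-TZVPD.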